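Which bonds have to be made and broken in `C[C:2](=[CH2:1])[CH-:3][N+:7]#[C:9]c1ccc(C#N)cc1>>C[C:2]1=[CH:3][N:7]=[C:9](c2ccc(C#N)cc2)[CH2:1]1`?

The one bond to make is C9-C1, and the list of bonds to break stays empty. The step drawn here, read from left to right, is a 1,5-electrocyclisation of a C-vinyl nitrile ylide.

On the left stands an open-chain molecule with two formal charges: plus on N7 and minus on C3. Its chain runs C1, C2, C3, N7, C9. C1 is a methylene end, double-bonded to C2. C2 carries a methyl group and is singly bonded to C3, which bears one hydrogen. N7 is triply bonded to C9, and C9 carries a phenyl ring with a cyano group para to that link.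

On the right stands a neutral molecule with a five-membered ring of four carbons and one nitrogen. The new bond C9-C1 closes the chain into that ring. C2-C1 drops to a single bond, and C3-C2 rises to a double bond. C9-N7 is drawn triple on the left and double on the right. Both formal charges are absent from the product, where N7 is bonded to C3 and C9 and bears no hydrogen. C1 is now a ring methylene, bonded to C2 and C9.

Each reaction energy is taken between the reactant and the product, each at its lowest located minimum; the comparison is of electronic energies in the gas phase; both levels are run on one set of geometries, from B3LYP-D3(BJ)/def2-SVP. This step's reaction energy is -43.7 kcal/mol at B3LYP-D3(BJ)/def2-SVP and -41.8 kcal/mol at B3LYP-D3(BJ)/def2-TZVP: a shift of +1.9 kcal/mol. Within the class, over 99 counted steps, the shift has a median of +1.2 kcal/mol, eight of ten from +0.6 kcal/mol to +1.9 kcal/mol; among those counted, this step lies at the upper end of that span. For a further step of this class, its reaction energy at B3LYP-D3(BJ)/def2-SVP plus 1.2 kcal/mol stands for the one at B3LYP-D3(BJ)/def2-TZVP, with a margin of 0.7 kcal/mol (how far the span above reaches from its median); such a margin covers the move from one level to the other and says nothing of the error left at the second. For this step the rule yields -43.7 kcal/mol plus 1.2 kcal/mol, that is -42.5 kcal/mol; the calculation at B3LYP-D3(BJ)/def2-TZVP has -41.8 kcal/mol; 0.7 kcal/mol apart, inside the margin. B3LYP-D3(BJ)/def2-TZVP puts this step's reaction energy too high: on the same geometries ωB97M-V/def2-TZVP gives -51.3 kcal/mol.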